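`C/[N+:2]([CH2-:6])=[CH:5]/C.CS[C:3]#[CH:1]>>CS[C:3]1=[CH:1][C@H:5](C)[N:2](C)[CH2:6]1`

`C/[N+:2]([CH2-:6])=[CH:5]/C.Cl[C:3]#[CH:1]>>C[N:2]1[CH2:6][C:3](Cl)=[CH:1][C@H:5]1C`

Taken from left to right as drawn, the one reaction is a 1,3-dipolar cycloaddition of an azomethine ylide to an alkyne and so is the other.

Both reactions start from the same azomethine ylide, `C/[N+:2]([CH2-:6])=[CH:5]/C`, in which N2 bears the formal positive charge and is double-bonded to C5, while the methylene end C6 bears the formal negative charge. Its partner on the left-hand side is in each case a terminal alkyne with a triple bond between C1 and C3: `CS[C:3]#[CH:1]` in the methylthio member, `Cl[C:3]#[CH:1]` in the chloro member. The right-hand side is one neutral molecule, `CS[C:3]1=[CH:1][C@H:5](C)[N:2](C)[CH2:6]1` in the methylthio member and `C[N:2]1[CH2:6][C:3](Cl)=[CH:1][C@H:5]1C` in the chloro member, with a ring of five atoms: N2, C6, C3, C1 and C5. Two bonds form, C5-C1 and C6-C3. No bond is lost: C5-N2 drops to a single bond, and C1-C3 drops to a double bond. The one group that is changed, methylthio in the methylthio member and chloro in the chloro member, sits on C3 on both sides, directly on an atom whose bonds change.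

The four reaction energies are electronic energies, computed at B3LYP-D3(BJ)/def2-SVP; one definition serves both members: right-hand side less left-hand side, taken between the separate, relaxed molecules of the two sides; the four numbers rest on the structures optimised in the gas phase; which member has the lower, that is the more negative, reaction energy is said only for differences above 1.0 kcal/mol. In the gas phase the reaction energy of the methylthio member is -86.5 kcal/mol and that of the chloro member -91.4 kcal/mol: a difference of 4.9 kcal/mol, and the chloro member lies lower. For the reaction energy in a conductor-like polarizable continuum model of toluene the calculation returns -84.8 kcal/mol for the methylthio member and -90.1 kcal/mol for the chloro member; the two differ by 5.3 kcal/mol, with the chloro member the lower. Subtracting the methylthio member's reaction energy from the chloro member's gives the energy of a formal exchange: the chloro member's reaction forwards, the methylthio member's backwards. The shifts from the gas phase to the conductor-like model of toluene are +1.7 kcal/mol (the methylthio member) and +1.3 kcal/mol (the chloro member); with its sign, the difference is -4.9 kcal/mol before and -5.3 kcal/mol after the change, 0.4 kcal/mol apart. For 545 pairs from 374 reactions of the class, this change of medium shifts a reaction energy by 2.3 kcal/mol and the difference within a pair by 0.4 kcal/mol, median sizes; in eight pairs out of ten the difference changes by at most 0.8 kcal/mol; 468 pairs can be ranked in the gas phase, and in the conductor-like model of toluene the ranking is unchanged in 462, reversed in none and lost, as too close, in 6; this pair is part of that count. Looking ahead to the next pair of this class, the difference in the gas phase is kept as the estimate in the conductor-like model of toluene, with 0.8 kcal/mol either way covering eight cases out of ten; of the 468 ranked pairs the ranking survives in 462; single reaction energies are shifted at least twice as much, 2.3 kcal/mol against 0.4 kcal/mol in the median; the accuracy of the continuum model is not what these counts test. For this pair the rule is off by 0.4 kcal/mol, a miss within the 0.8 kcal/mol that covers eight pairs in ten; the chloro member stays the lower member, in the gas phase and in the conductor-like model of toluene.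

How often such an estimate holds was counted on some computed cases of the class; for further cases it may hold less often.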